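Start with what sits on the reacting atoms in `COC[C@@]1(C(=O)OC)C[C@@H:7]2[N:2]=[N:3][C@@:1]1(C)[N:6]=[N:5]2>>COC[C@@]1(C(=O)OC)C[CH:7]=[N:2][N:3]=[C:1]1C.[N:5]#[N:6]`. C1 carries a methyl group and is bonded to N3, N6 and a ring carbon that has no hydrogen on it. That neighbouring carbon bears a methoxymethyl group and a methyl ester group. C7 carries one hydrogen and is bonded to N2, N5 and a methylene group, and this methylene is the link back to the carbon with the two side groups. The four nitrogens carry no groups of their own. Three links run between C1 and C7: one through N3 and N2, which are joined by a double bond; one through N6 and N5, which are also joined by a double bond; and one through the methylene and its neighbouring carbon.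

The reaction takes out the link through N6 and N5. C1-N6 breaks and N5-C7 breaks, two bonds in all, and no new bond appears between atoms that were apart. N5 and N6 leave as a small molecule of their own, and N6-N5 becomes a triple bond. The ring that remains has six atoms, four carbons and two nitrogens. In it, C1-N3 rises to a double bond, C7-N2 rises to a double bond, and N2-N3 drops to a single bond.

Of this reaction's class 49 reactions are computed by us and summarised on a card (the numbers of one class's reactions, counted together); each is, as drawn, a retro-Diels-Alder loss of dinitrogen from the bridged adduct of an azine and an alkene or allene; without exception they start from the adduct of 3-methyl-1,2,4,5-tetrazine, pyridazine or a 1,2,4-triazine, and a monosubstituted alkene, an (E)-1,2-disubstituted alkene, a 1,1-disubstituted or trisubstituted alkene, or a cyclopropene; they have 14 to 17 non-hydrogen atoms in all. Energies are electronic energies at ωB97M-V/def2-TZVP//B3LYP-D3(BJ)/def2-SVP in the gas phase; a barrier counts from the minimum at the reactant end of the path. Eight of ten barriers of the card lie between 9.3 kcal/mol and 12.3 kcal/mol; the median is 11.2 kcal/mol. Estimating each member by the median of all the others gives a mean absolute error of 1.3 kcal/mol, and 88% of the members come out within two kcal/mol. This reaction's own estimate, made without it, is 10.9 kcal/mol. For this reaction the calculation gives a barrier of 12.4 kcal/mol. Of the card's barriers eight in ten fill a range, and this one lies at its upper edge, within 0.1 kcal/mol of that end. The estimate is 1.5 kcal/mol too low; this miss is about as large as the card's mean error, 1.3 kcal/mol. Of the two breaking bonds the card counts, in each reaction, the shorter and the longer; at the saddle point, the shorter breaking bond (N5-C7 here): between 1.77 Å and 1.82 Å in eight of ten of the card's reactions, 1.80 Å by the card's estimate, 1.79 Å in the calculation; the longer breaking bond (C1-N6 here): between 1.81 Å and 1.86 Å in eight of ten of the card's reactions, 1.83 Å by the card's estimate, 1.84 Å in the calculation.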